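`CO[C@@H:5]([CH:1]=[CH2:9])[O:6][C:4](C(F)(F)F)=[NH:2]`

Notes to self, one step, read from the drawing. C5 carries the methoxy group, O6 and a vinyl arm, C1-C9, with C9 as the methylene end. O6 links C5 to C4. C4 bears the trifluoromethyl group and a double bond to N2, and N2 has one hydrogen. The reaction as drawn: `CO[C@@H:5]([CH:1]=[CH2:9])[O:6][C:4](C(F)(F)F)=[NH:2]>>CO/[CH:5]=[CH:1]\[CH2:9][NH:2][C:4](C(F)(F)F)=[O:6]`

As drawn, from left to right, this step is a [3,3]-sigmatropic rearrangement of an allylic imidate to an amide (the Overman type).

Going through the drawing: N2-C9 forms and O6-C5 breaks. C1-C9 drops to a single bond and C5-C1 rises to a double bond. N2-C4 drops to a single bond and C4-O6 rises to a double bond. The methoxy group stays on C5, now part of the new double bond, and the trifluoromethyl group stays on C4. At the transition state the reacting atoms form a ring of six atoms, in a chair.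

From the structures alone one would expect a clearly favourable step. The forecaster reasoned that trading a carbon-nitrogen double bond and a carbon-oxygen single bond for a carbon-oxygen double bond and a carbon-nitrogen single bond should pay strongly. The forecaster thought the trifluoromethyl group on C4 would change that ordering little. The forecaster expected the methoxy group to add some stabilisation to the new double bond as well. For the barrier, the forecaster pictured partial positive character on C5 as O6-C5 breaks. The lone pair on the methoxy oxygen should stabilise that charge, and that should bring the barrier below what a plain allylic imidate would need.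

Now, how high is the climb?

The setting, unless another is named: electronic energy, ωB97M-V/def2-TZVP//B3LYP-D3(BJ)/def2-SVP, the gas phase, with a barrier measured from the reactant at its lowest located minimum.

The calculation gives the step a 30.9 kcal/mol barrier at ωB97M-V/def2-TZVP//B3LYP-D3(BJ)/def2-SVP in the gas phase, in electronic energy, above the reactant at its lowest located minimum. The blind forecast of 25.0 kcal/mol for the barrier in electronic energy above the reactant at its lowest located minimum at ωB97M-V/def2-TZVP//B3LYP-D3(BJ)/def2-SVP in the gas phase turned out 5.9 kcal/mol too low.

Next, the same structures under other levels. On the geometries optimised at B3LYP-D3(BJ)/def2-SVP, the saddle point's and those of the minima on both sides, the barrier in electronic energy above the reactant at its lowest located minimum in the gas phase comes to 24.8 kcal/mol at B3LYP-D3(BJ)/def2-SVP, 23.8 kcal/mol at B3LYP-D3(BJ)/6-31G(d), 32.5 kcal/mol at M06-2X/def2-TZVP, 29.4 kcal/mol at ωB97X-D/6-311+G(d,p) and 30.9 kcal/mol at ωB97M-V/def2-TZVP.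

Each of these can be set against the level of the geometries. Keeping the functional and changing the basis, going from B3LYP-D3(BJ)/def2-SVP to B3LYP-D3(BJ)/6-31G(d)//B3LYP-D3(BJ)/def2-SVP, in electronic energy in the gas phase, moves the barrier, counted from the reactant at its lowest located minimum, by 1.0 kcal/mol: the two values count as about the same. Changing functional and basis, going from B3LYP-D3(BJ)/def2-SVP to M06-2X/def2-TZVP//B3LYP-D3(BJ)/def2-SVP, in electronic energy in the gas phase, raises the barrier, counted from the reactant at its lowest located minimum, by 7.7 kcal/mol. Likewise, going from B3LYP-D3(BJ)/def2-SVP to ωB97X-D/6-311+G(d,p)//B3LYP-D3(BJ)/def2-SVP, in electronic energy in the gas phase, raises the barrier, counted from the reactant at its lowest located minimum, by 4.6 kcal/mol.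

Solvent comes last: two solvents, two continuum models each. At B3LYP-D3(BJ)/def2-SVP, in electronic energy, a conductor-like polarizable continuum model of toluene in place of the gas phase lowers the barrier, counted from the reactant at its lowest located minimum, by 2.1 kcal/mol, and at B3LYP-D3(BJ)/def2-SVP, in electronic energy, the SMD (solvation model based on density) continuum model of toluene in place of the gas phase lowers the barrier, counted from the reactant at its lowest located minimum, by 2.3 kcal/mol. At B3LYP-D3(BJ)/def2-SVP, in electronic energy, a conductor-like polarizable continuum model of acetonitrile in place of the gas phase lowers the barrier, counted from the reactant at its lowest located minimum, by 3.9 kcal/mol, and at B3LYP-D3(BJ)/def2-SVP, in electronic energy, the SMD (solvation model based on density) continuum model of acetonitrile in place of the gas phase lowers the barrier, counted from the reactant at its lowest located minimum, by 4.4 kcal/mol.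

That leaves where the step leads. The step ends with a reaction energy of -17.3 kcal/mol at ωB97M-V/def2-TZVP//B3LYP-D3(BJ)/def2-SVP in the gas phase, in electronic energy, between the minima at the two ends of the path. The path also carries a reaction energy of -21.3 kcal/mol at B3LYP-D3(BJ)/def2-SVP in the gas phase, in electronic energy, between the minima at the two ends of the path. Its ends also show a reaction energy of -14.3 kcal/mol at ωB97M-V/def2-TZVP//B3LYP-D3(BJ)/def2-SVP in the gas phase, in electronic energy, between the reactant and the product, each at its lowest located minimum. The blind forecast of -17.0 kcal/mol for the reaction energy in electronic energy between the reactant and the product, each at its lowest located minimum at ωB97M-V/def2-TZVP//B3LYP-D3(BJ)/def2-SVP in the gas phase turned out 2.7 kcal/mol too low.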